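How high is the barrier of this step, and what exactly does "the barrier" mean here?

Let us begin with the drawing: `C[C:9]1=[C:4](c2ccc(Br)cc2)[CH2:3][C:8](=[O:5])[CH2:6]1>>C[C:9]([C:4](c1ccc(Br)cc1)=[CH2:3])=[CH2:6].[C-:8]#[O+:5]`. The reactant is a five-membered ring ketone. C8 carries the carbonyl oxygen O5, and its ring neighbours C3 and C6 are methylene groups. C4 bears a bromophenyl group, C9 bears a methyl group, and a double bond joins C4 and C9. As drawn, C3-C8 breaks and C6-C8 breaks, and C8 leaves with O5 as carbon monoxide. C3-C4 rises to a double bond, C9-C6 rises to a double bond, and C4-C9 drops to a single bond.

The step drawn here, read from left to right, is a cheletropic loss of carbon monoxide from a cyclic ketone to a diene.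

The forecaster reasoned that the two breaking bonds were ordinary single bonds to a carbonyl carbon. It expected their breaking to run ahead of the compensating diene conjugation and the new carbon-oxygen triple bond. The forecaster thought the aryl and methyl groups would lower the climb only slightly. It judged the step to be slow. For the overall energy, the forecaster reasoned that the loss of two carbon-carbon single bonds would outweigh the gains on the product side. It expected the products to lie above the reactant. The diene should also be twisted by its two inner substituents and should gain less conjugation than an ideal diene.

Now for the numbers. The level is ωB97M-V/def2-TZVP//B3LYP-D3(BJ)/def2-SVP in the gas phase and the energies are given in electronic energy, unless something else is named; a barrier is counted from the reactant at its lowest located minimum. The climb to the saddle point comes out as a 57.7 kcal/mol barrier in electronic energy above the reactant at its lowest located minimum at ωB97M-V/def2-TZVP//B3LYP-D3(BJ)/def2-SVP in the gas phase. The blind forecast of 47.0 kcal/mol for the barrier in electronic energy above the reactant at its lowest located minimum at ωB97M-V/def2-TZVP//B3LYP-D3(BJ)/def2-SVP in the gas phase lies 10.7 kcal/mol under the calculated value.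

The other starting point on offer yields a 57.7 kcal/mol barrier in electronic energy above the minimum at the reactant end of the path at ωB97M-V/def2-TZVP//B3LYP-D3(BJ)/def2-SVP in the gas phase.

Next, keep the geometries and change the method. The barrier in electronic energy above the reactant at its lowest located minimum in the gas phase, always with the saddle point and the minima on both sides as optimised at B3LYP-D3(BJ)/def2-SVP, comes to 56.1 kcal/mol at B3LYP-D3(BJ)/def2-SVP, 63.3 kcal/mol at PBE0-D3(BJ)/def2-SVP, 59.6 kcal/mol at PBE0-D3(BJ)/def2-TZVP and 57.7 kcal/mol at ωB97M-V/def2-TZVP. In electronic energy in the gas phase, the change from B3LYP-D3(BJ)/def2-SVP to PBE0-D3(BJ)/def2-SVP//B3LYP-D3(BJ)/def2-SVP raises the barrier, counted from the reactant at its lowest located minimum, by 7.2 kcal/mol. In electronic energy in the gas phase, the change from B3LYP-D3(BJ)/def2-SVP to PBE0-D3(BJ)/def2-TZVP//B3LYP-D3(BJ)/def2-SVP raises the barrier, counted from the reactant at its lowest located minimum, by 3.5 kcal/mol.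

Continuum models of the medium enter last. Going from the gas phase to a conductor-like polarizable continuum model of acetonitrile at B3LYP-D3(BJ)/def2-SVP, in electronic energy, raises the barrier, counted from the reactant at its lowest located minimum, by 2.5 kcal/mol, and going from the gas phase to the SMD (solvation model based on density) continuum model of acetonitrile at B3LYP-D3(BJ)/def2-SVP, in electronic energy, raises the barrier, counted from the reactant at its lowest located minimum, by 4.6 kcal/mol. Going from the gas phase to a conductor-like polarizable continuum model of toluene at B3LYP-D3(BJ)/def2-SVP, in electronic energy, raises the barrier, counted from the reactant at its lowest located minimum, by 1.4 kcal/mol, and going from the gas phase to the SMD (solvation model based on density) continuum model of toluene at B3LYP-D3(BJ)/def2-SVP, in electronic energy, raises the barrier, counted from the reactant at its lowest located minimum, by 3.6 kcal/mol.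

And where does the step lead? The path ends with a reaction energy in electronic energy between the minima at the two ends of the path at ωB97M-V/def2-TZVP//B3LYP-D3(BJ)/def2-SVP in the gas phase that comes to 25.4 kcal/mol. The geometry's own method returns a reaction energy in electronic energy between the minima at the two ends of the path at B3LYP-D3(BJ)/def2-SVP in the gas phase that comes to 30.5 kcal/mol. The final count shows a reaction energy in electronic energy between the separate, relaxed molecules of the two sides at ωB97M-V/def2-TZVP//B3LYP-D3(BJ)/def2-SVP in the gas phase that comes to 26.6 kcal/mol. The blind forecast of 17.0 kcal/mol for the reaction energy in electronic energy between the separate, relaxed molecules of the two sides at ωB97M-V/def2-TZVP//B3LYP-D3(BJ)/def2-SVP in the gas phase lies 9.6 kcal/mol under the calculated value.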